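`C/[N:3]=[N+:7](\C)[N-:8]C(=O)C(F)(F)F.CS[C:4]#[CH:9]`

Which bonds have to be made, and which lose order, among N3, N7, N8, C4 and C9 in `C/[N:3]=[N+:7](\C)[N-:8]C(=O)C(F)(F)F.CS[C:4]#[CH:9]>>CS[C:4]1=[CH:9][N:8](C(=O)C(F)(F)F)[N:7](C)[N:3]1C`?

As drawn, from left to right, this step is a 1,3-dipolar cycloaddition of an azimine to an alkyne.

Two new bonds form: N3-C4 and N8-C9. No bond is drawn as broken outright. C4-C9 drops to a double bond, and N3-N7 drops to a single bond.

What does the first molecule bring? The azimine `C/[N:3]=[N+:7](\C)[N-:8]C(=O)C(F)(F)F` is a chain of three nitrogen atoms, N3, N7 and N8, with N7 in the middle. N3 is joined to N7 by a double bond and carries a methyl group. N7 bears the positive formal charge and a second methyl group. N8 bears the negative formal charge and a trifluoroacetyl group, a carbonyl carbon with a trifluoromethyl group on it.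

What does the second molecule bring? The alkyne `[CH:9]#[C:4]SC` has its triple bond between C4 and C9. C4 bears a methylthio group, joined through sulfur. C9 is the terminal carbon and bears one hydrogen.

Which end meets which? The labels pair N3, the methyl-bearing end of the chain, with C4, the sulfur-bearing carbon. They pair N8, the acylated end, with C9, the carbon that bears hydrogen.

What is new in the product? The molecule `CS[C:4]1=[CH:9][N:8](C(=O)C(F)(F)F)[N:7](C)[N:3]1C` has a five-membered ring of three nitrogen atoms and two carbon atoms, with C4-C9 as its one double bond and no formal charges. In that ring N3 and N7 each bear a methyl group, N8 the trifluoroacetyl group, C4 the methylthio group and C9 its hydrogen.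

Counted from the separated molecules; in this class two molecules meet at the saddle point; all at B3LYP-D3(BJ)/def2-SVP in the gas phase, the geometries and harmonic frequencies too.

The energy that vibrations keep at absolute zero, the zero-point energy, differs between starting point and saddle point: that difference is added.

The barrier goes from 6.2 kcal/mol in electronic energy to 7.0 kcal/mol with zero-point energy: by +0.8 kcal/mol.

In the 338 reactions counted for this class the median correction is +1.0 kcal/mol, four in five from +0.7 kcal/mol to +1.3 kcal/mol.

For a further reaction of the class: its electronic barrier plus 1.0 kcal/mol, margin 0.3 kcal/mol: enough in at least four of five counted reactions.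

This reaction's own sum, 7.2 kcal/mol, misses the computed 7.0 kcal/mol by 0.2 kcal/mol: inside the margin. This step's electronic barrier is better taken from ωB97M-V/def2-TZVP, which on the same geometries gives 13.4 kcal/mol.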